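`CC[C@@:3](CC=O)([CH2:4]C)[S@@:1](C)=[O:5]`

C3, the carbon bonded to sulfur, also carries an ethyl group, a methylene group ending in an aldehyde, and C4; C4 is the methylene carbon of a second ethyl group and holds H4, while S1 carries a methyl group and the oxygen O5. The reaction as drawn is `CC[C@@:3](CC=O)([CH2:4]C)[S@@:1](C)=[O:5]>>CC/[C:3](CC=O)=[CH:4]\C.C[S:1][OH:5]`. The step drawn here, read from left to right, is a sulfoxide syn elimination. On the left stands one molecule, the sulfoxide `CCC(CC)(CC=O)[S@@](C)=O`; on the right stand two, the unsaturated aldehyde `C/[CH:4]=[C:3](\CC)CC=O` and the sulfur compound `C[S:1][OH:5]`. H4 passes from C4 to O5: the H4-C4 bond breaks and the H4-O5 bond forms. The C3-S1 bond breaks as well, and C4-C3 rises to a double bond. The sulfur-oxygen bond is drawn double in the sulfoxide and single in the sulfur compound, where S1 carries the methyl group and O5 carries the former H4. On the new double bond, C3 bears the ethyl group and the methylene group with the aldehyde, and C4 bears the methyl group and one hydrogen; the methyl and ethyl groups are drawn on the same side. As its zero a barrier has the reactant at its lowest located minimum; one level serves throughout, B3LYP-D3(BJ)/def2-SVP, and the energies are electronic; the structures are the gas-phase ones throughout, and a solvent model is laid on them in single-point calculations. The barrier of this step is 20.9 kcal/mol in the gas phase, 22.0 kcal/mol in a conductor-like polarizable continuum model of toluene, a shift of +1.1 kcal/mol with the change of medium. Among the steps counted for the class, 106 in all, the barrier shifts by a median of +1.1 kcal/mol, in eight of ten steps by +0.4 kcal/mol to +1.6 kcal/mol; this step is one of the counted; it lies within that span. When a further step of the class is taken up, the estimate of the barrier in the conductor-like model of toluene is the value in the gas phase plus 1.1 kcal/mol, plus or minus 0.7 kcal/mol, the span's greatest distance from the median; that margin is on the change of medium alone; with 0.7 kcal/mol of margin on 1.1 kcal/mol, eight cases of ten share the sign of the shift, while its size runs from +0.4 kcal/mol to +1.6 kcal/mol. Put to this step, the rule gives 20.9 kcal/mol plus 1.1 kcal/mol, or 22.0 kcal/mol: to the tenth the barrier computed in the conductor-like model of toluene; without the 1.1 kcal/mol of the rule the gap is 1.1 kcal/mol. B3LYP-D3(BJ)/def2-SVP puts this step's gas-phase barrier too low: on the same geometries ωB97M-V/def2-TZVP gives 33.1 kcal/mol.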